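`CO[C:1](=[CH2:6])/[C:8](C)=[CH:4]\[CH3:2]`

Exam question: in the reaction below, how does H2 get from C2 to C6, where does the transition state lie, and how high is the barrier?

One bond has to be made and one broken in `CO[C:1](=[CH2:6])/[C:8](C)=[CH:4]\[CH3:2]>>CO/[C:1]([CH3:6])=[C:8](\C)[CH:4]=[CH2:2]`: H2-C6 forms and H2-C2 breaks. Read the reactant atom by atom. C1 carries the methoxy group and is doubly bonded to C6, a terminal methylene carbon. C1 is singly bonded to C8, which carries a methyl group and is doubly bonded to C4. C4 bears one hydrogen and is singly bonded to C2, a methyl carbon, and H2 is one of the three hydrogens on C2. The carbons C2, C4, C8, C1 and C6 thus form a chain of five, and H2 has to cross from one end of that chain to the other. In the product as drawn, C6 is a methyl carbon and C2 is a terminal methylene carbon. The double bonds shift as well: C2-C4 rises to a double bond, C8-C1 rises to a double bond, C4-C8 drops to a single bond and C1-C6 drops to a single bond. The methoxy group stays on C1 and the methyl group stays on C8.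

The step drawn here, read from left to right, is a [1,5]-sigmatropic hydrogen shift.

Now the path. For the energies along it, the level is B3LYP-D3(BJ)/def2-SVP in the gas phase, the energies are given in electronic energy and a barrier is counted from the minimum at the reactant end of the path, unless something else is named. For the bonds, by bond order is meant the Wiberg bond order in the IAO basis.

The atoms to look at are H2, C6 and C2: at 2% of the stretch of the path in which the bonds change, the electronic energy at B3LYP-D3(BJ)/def2-SVP in the gas phase is 13.6 kcal/mol above the minimum at the reactant end of the path, with H2-C6 at 2.03 Å (bond order 0.05), H2-C2 at 1.11 Å (0.90).

Where does the transition state lie? The transition state is reached at 48% of the stretch of the path in which the bonds change. How high does it stand? The climb to it comes out as a barrier of 34.8 kcal/mol above the minimum at the reactant end of the path, in electronic energy at B3LYP-D3(BJ)/def2-SVP in the gas phase. Beside it stands a barrier of 39.8 kcal/mol above the minimum at the reactant end of the path, in electronic energy at ωB97M-V/def2-TZVP//B3LYP-D3(BJ)/def2-SVP in the gas phase.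

Along the path the bonds change in one stage. Do H2-C2 and H2-C6 change together or one after the other? Along the path H2-C2 and H2-C6 change together. Which of the two has come further at the transition state? At the transition state, H2-C2 and H2-C6 are about equally far along. How far have the two come in bond order there? The two forming and breaking bonds have made 51% of their change in bond order at the transition state, on average: by that measure (under 40% early, over 60% late) it is central; where it lies on the way, in per cent of the stretch, is another measure.

The atoms to read there are again H2, C6 and C2: at 48% of the stretch of the path in which the bonds change, the electronic energy at B3LYP-D3(BJ)/def2-SVP in the gas phase is 34.8 kcal/mol above the minimum at the reactant end of the path, with H2-C6 at 1.42 Å (bond order 0.47), H2-C2 at 1.44 Å (0.45).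

At 48% of that stretch the path is not yet at its end: the energy there lies 30.6 kcal/mol above the minimum at the product end of the path. The calculation gives a 4.2 kcal/mol reaction energy between the minima at the two ends of the path, in electronic energy at B3LYP-D3(BJ)/def2-SVP in the gas phase.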